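The bond that has to break in `N#C[C:5]1(C#N)[CH2:9][N:3]1c1ccc(F)cc1>>N#C[C-:5](C#N)[N+:3](c1ccc(F)cc1)=[CH2:9]` is C5-C9, and no new bond forms between atoms that were apart. The starting molecule is a saturated three-membered ring made of one nitrogen and two carbons. N3 is the ring nitrogen, and it carries a phenyl ring with a fluorine on the ring carbon opposite the one bonded to N3. C5 is a ring carbon with no hydrogen on it, and it bears two cyano groups, both on that one atom. C9 is the other ring carbon, a methylene with two hydrogens and no further group. When C5-C9 breaks, the ring opens to an open chain with N3 between the two carbons. N3-C9 rises to a double bond, which leaves C9 as a methylene end and gives N3 a formal positive charge. C5 now bears a formal negative charge, on a carbon with three neighbours. The product is one neutral molecule overall, with both formal charges in it.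

As drawn, this reaction is a ring opening of an aziridine to an azomethine ylide; a card (the numbers of one class's reactions, counted together) of that class is counted over 49 such reactions that we have computed ourselves; all of them start from an aziridine-2,2-dicarbonitrile with an aryl or hetaryl group on nitrogen. The setting: electronic energy, ωB97M-V/def2-TZVP//B3LYP-D3(BJ)/def2-SVP, the gas phase; a barrier is measured from the minimum at the reactant end of the path. Half of the card's barriers lie under 32.6 kcal/mol, half over it; the middle eight tenths reach from 32.1 kcal/mol to 33.5 kcal/mol. For a member left out, the estimate by the others' median lies 0.6 kcal/mol from its calculated barrier on the mean; it comes within two kcal/mol for 98% of the members. Estimated from the other members alone, this reaction's barrier is 32.6 kcal/mol. This reaction's own calculation finds a barrier of 32.4 kcal/mol. That lies inside the span of the card's middle eight tenths. 0.2 kcal/mol too high: so the estimate came out, a miss smaller than the card's mean error of 0.6 kcal/mol. At the saddle point, C5-C9: between 2.00 Å and 2.02 Å in eight of ten of the card's reactions, 2.01 Å by the card's estimate, 2.00 Å in the calculation.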